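Look first at what sits on the reacting atoms in `C[C:6](=[O:7])[C:3](c1ccco1)=[C:9]=[O:5].CO[C:4]#[CH:2]>>CO[c:4]1[o:7][c:6](C)[c:3](-c2ccco2)[c:9](=[O:5])[cH:2]1`. In the left-hand molecule, C9 is the central carbon of a ketene, bonded to O5 and to C3. C3 carries a furan ring and is joined to C6. C6 bears a methyl group and the carbonyl oxygen O7. In the alkyne, C4 carries a methoxy group and C2 carries a hydrogen. Which new bonds do you have to draw? O7-C4 forms and C9-C2 forms. Now look at the product, `COc1cc(=O)c(-c2ccco2)c(C)o1`, and you will find a six-membered ring with one oxygen in it. The step drawn here, read from left to right, is a [4+2] cycloaddition of an alpha-oxoketene with an alkyne to a 4H-pyran-4-one.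

What would you expect from these structures alone? The forecaster reasoned that C9 should be strongly electrophilic. It reasoned that C2 should be the nucleophilic end of the alkyne. It also thought that C4 should be the natural partner for O7. The forecaster judged the ketene a reactive partner and the alkyne an activated one, so the barrier should lie below that of an ordinary hydrocarbon cycloaddition. The forecaster expected a strongly negative reaction energy. It argued that a carbon-carbon triple bond and two ketene pi bonds would be traded for two sigma bonds and a conjugated ring.

So how high is the climb? Before any number, the convention: barriers are counted from the separated molecules; unless something else is named they are given in electronic energy, in the gas phase, at ωB97M-V/def2-TZVP//B3LYP-D3(BJ)/def2-SVP. The calculation gives a barrier in electronic energy above the separated molecules at ωB97M-V/def2-TZVP//B3LYP-D3(BJ)/def2-SVP in the gas phase that comes to 10.5 kcal/mol. The blind forecast of 13.0 kcal/mol for the barrier in electronic energy above the separated molecules at ωB97M-V/def2-TZVP//B3LYP-D3(BJ)/def2-SVP in the gas phase lies 2.5 kcal/mol over the calculated value.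

Where do you start counting? The two partners can also form a complex, and counting from there you meet a barrier in electronic energy above the complex of the two partners at ωB97M-V/def2-TZVP//B3LYP-D3(BJ)/def2-SVP in the gas phase that comes to 17.6 kcal/mol. It is the same saddle point, with a second zero under it.

Now keep the structures and change the method. The barrier in electronic energy above the separated molecules in the gas phase, always with the saddle point and the minima on both sides as optimised at B3LYP-D3(BJ)/def2-SVP, comes to 5.1 kcal/mol at B3LYP-D3(BJ)/def2-SVP, 7.6 kcal/mol at M06-2X/6-31G(d), 11.8 kcal/mol at M06-2X/def2-TZVP, 11.6 kcal/mol at ωB97X-D/def2-TZVP and 10.5 kcal/mol at ωB97M-V/def2-TZVP. What does each switch do, set against the level of the geometry? Going from B3LYP-D3(BJ)/def2-SVP to M06-2X/6-31G(d)//B3LYP-D3(BJ)/def2-SVP, in electronic energy in the gas phase, raises the barrier, counted from the separated molecules, by 2.5 kcal/mol. Next, going from B3LYP-D3(BJ)/def2-SVP to M06-2X/def2-TZVP//B3LYP-D3(BJ)/def2-SVP, in electronic energy in the gas phase, raises the barrier, counted from the separated molecules, by 6.7 kcal/mol. The third comparison is this one: going from B3LYP-D3(BJ)/def2-SVP to ωB97X-D/def2-TZVP//B3LYP-D3(BJ)/def2-SVP, in electronic energy in the gas phase, raises the barrier, counted from the separated molecules, by 6.5 kcal/mol.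

Where does the step lead? The path ends with a -63.9 kcal/mol reaction energy in electronic energy between the minima at the two ends of the path at ωB97M-V/def2-TZVP//B3LYP-D3(BJ)/def2-SVP in the gas phase. Beside it stands a -70.1 kcal/mol reaction energy in electronic energy between the minima at the two ends of the path at B3LYP-D3(BJ)/def2-SVP in the gas phase. The two sides also have a -73.0 kcal/mol reaction energy in electronic energy between the separate, relaxed molecules of the two sides at ωB97M-V/def2-TZVP//B3LYP-D3(BJ)/def2-SVP in the gas phase. The blind forecast of -62.0 kcal/mol for the reaction energy in electronic energy between the separate, relaxed molecules of the two sides at ωB97M-V/def2-TZVP//B3LYP-D3(BJ)/def2-SVP in the gas phase lies 11.0 kcal/mol over the calculated value.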